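`[Cl:3][C:4][Cl:2].C1COC([C:5]#[CH:8])O1`

Note to self: one saddle point, several barriers, keep them apart. On the left, C4 carries two chlorines and nothing else. Its partner is a terminal alkyne: C8 bears one hydrogen, and C5 bears a ring substituent. That substituent is a five-membered ring holding two oxygens, joined through the carbon between them. The step as drawn: `[Cl:3][C:4][Cl:2].C1COC([C:5]#[CH:8])O1>>C1COC([C:5]2=[CH:8][C@:4]2([Cl:3])[Cl:2])O1`. The step drawn here, read from left to right, is an addition of a singlet carbene to an alkyne (a cyclopropene forms). Reading the two sides against each other, two bonds form, C4-C8 and C4-C5. C8-C5 is drawn triple on the left and double on the right. The new ring in the product holds three atoms, and both chlorines stay on C4.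

What is open? How high is the climb from the complex to the saddle point? Does that height stay put from one kind of energy to the next? What happens to it on the same geometries at other levels? And what does a continuum solvent do to it?

Convention for everything below: barriers are counted from the complex of the two partners; unless something else is named they are given in electronic energy, in the gas phase, at ωB97M-V/def2-TZVP//B3LYP-D3(BJ)/def2-SVP. Bare electronic energy to begin with: the calculation gives a barrier in electronic energy above the complex of the two partners at ωB97M-V/def2-TZVP//B3LYP-D3(BJ)/def2-SVP in the gas phase that comes to 5.2 kcal/mol. The next rung on the ladder of energies is a barrier in electronic energy with zero-point energy above the complex of the two partners at ωB97M-V/def2-TZVP//B3LYP-D3(BJ)/def2-SVP in the gas phase that comes to 5.2 kcal/mol.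

Next term to pin down: the heat taken up at constant pressure on going from the starting minimum to the saddle point. Here the calculation has a barrier in enthalpy above the complex of the two partners at ωB97M-V/def2-TZVP//B3LYP-D3(BJ)/def2-SVP in the gas phase that comes to 4.4 kcal/mol.

Then the free energies. The plain harmonic treatment brings a barrier in free energy (harmonic, 1 atm) above the complex of the two partners at ωB97M-V/def2-TZVP//B3LYP-D3(BJ)/def2-SVP in the gas phase that comes to 6.7 kcal/mol. Treating the low modes separately brings a barrier in free energy (low modes after Grimme, 1 atm) above the complex of the two partners at ωB97M-V/def2-TZVP//B3LYP-D3(BJ)/def2-SVP in the gas phase that comes to 6.2 kcal/mol. Now swap the standard state. The harmonic route arrives at a barrier in free energy (harmonic, 1 M) above the complex of the two partners at ωB97M-V/def2-TZVP//B3LYP-D3(BJ)/def2-SVP in the gas phase that comes to 6.7 kcal/mol. The other route arrives at a barrier in free energy (low modes after Grimme, 1 M) above the complex of the two partners at ωB97M-V/def2-TZVP//B3LYP-D3(BJ)/def2-SVP in the gas phase that comes to 6.2 kcal/mol.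

Next, freeze the structures and change only the method for the energy. With the saddle point and the minima on both sides kept as optimised at B3LYP-D3(BJ)/def2-SVP, the barrier in electronic energy above the complex of the two partners in the gas phase comes to 2.0 kcal/mol at B3LYP-D3(BJ)/def2-SVP, 1.4 kcal/mol at B3LYP/6-31G(d), 0.3 kcal/mol at B3LYP-D3(BJ)/6-31G(d), 3.7 kcal/mol at M06-2X/6-311+G(d,p) and 5.2 kcal/mol at ωB97M-V/def2-TZVP.

Two continuum treatments come in now. Going from the gas phase to the SMD (solvation model based on density) continuum model of acetonitrile at B3LYP-D3(BJ)/def2-SVP, in electronic energy, moves the barrier, counted from the complex of the two partners, by 0.2 kcal/mol, which counts as about the same, and going from the gas phase to the SMD (solvation model based on density) continuum model of toluene at B3LYP-D3(BJ)/def2-SVP, in electronic energy, moves the barrier, counted from the complex of the two partners, by 0.5 kcal/mol, which counts as about the same.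

Now the far end of the path, the closed ring. The step has a reaction energy in electronic energy between the minima at the two ends of the path at ωB97M-V/def2-TZVP//B3LYP-D3(BJ)/def2-SVP in the gas phase that comes to -64.2 kcal/mol.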